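Both reactions use the same partner `N=[C:9]=[N:1][CH:7]=[CH2:3]`, in which C9 is the central carbon of the cumulated unit, N1 joins it to C7, and C3 is the methylene end of the vinyl group on N1. The other partner is `C=[CH2:5]` in the hydrogen member and `C=[CH:5]O` in the hydroxy member. The group that varies stands on C5 itself. C5 is an atom that takes on one bond and gives up another. Between reactants and product C9-C5 forms, C3-H5 forms, and C5-H5 breaks. Within the first partner, as drawn, C9-N1 drops to a single bond, C7-N1 rises to a double bond, and C3-C7 drops to a single bond. The reacting atoms make up a ring of six atoms at the transition state. The products are `[H]/N=C(C=C)/N=C\C` and `[H]/N=C(/N=C\C)C(=C)O`.

From the structures alone, the forecaster reasoned that C5 must hand electron density to C9 while its hydrogen leaves toward C3. It argued that a hydroxy group on C5 would raise the energy of the alkene pi system, so that the donation into C9 should become easier. The oxygen lone pair was also expected to weaken C5-H5. The forecaster thought that the hydroxy hydrogen could reach the terminal nitrogen next to C9 and would stabilise the cyclic arrangement. Against this the forecaster pictured lone-pair repulsion at C5 and a loss of enol conjugation that should be partly made good in the product. It expected the stabilising factors to prevail and the hydroxy member to have the lower barrier.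

As to the convention, what follows is electronic energy at B3LYP-D3/TZVP in the gas phase wherever nothing else is named, with each barrier counted from the separate reactants, each as the data set optimised it on its own. The energies are the RGD1 data set's own, at B3LYP-D3/TZVP; the set assigned each saddle point to its reaction with a trained classifier and reports no path followed from any of them at a DFT level; bond orders and charges are ours, at B3LYP-D3(BJ)/def2-SVP on the data set's geometries. On which member stands where: the blind forecast that the hydroxy member would have the lower barrier holds: the barrier in electronic energy at B3LYP-D3/TZVP in the gas phase (above the separate reactants, each as the data set optimised it on its own) for the hydroxy member, 40.9 kcal/mol, is lower than that for the hydrogen member, 42.5 kcal/mol. For the size of the difference, the blind forecast of 3.0 kcal/mol for the gap by which the hydroxy member would lie below the other, both barriers taken in electronic energy at B3LYP-D3/TZVP in the gas phase (above the separate reactants, each as the data set optimised it on its own), came out 1.4 kcal/mol too large, which counts as a hit. From one member to the other, the barrier in electronic energy at B3LYP-D3/TZVP in the gas phase (above the separate reactants, each as the data set optimised it on its own) of the hydroxy member lies 1.6 kcal/mol below that of the hydrogen member.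

The two saddle points can now be set side by side; by bond order is meant the Wiberg bond order in the IAO basis, by charge the IAO charge, at B3LYP-D3(BJ)/def2-SVP on the data set's geometries. The varied group sits on C5, and the bond to ask about at once is C9-C5. In the calculation C9-C5 has made 62% of its change in bond order at the transition state of the hydrogen member, whereas C9-C5 has made 57% of its change in bond order at the transition state of the hydroxy member. Within the hydrogen member, C9-C5 is further along than C3-H5 at the transition state of the hydrogen member, and at the transition state of the hydrogen member, C5-H5 is less advanced than C9-C5. Within the hydroxy member, at the transition state of the hydroxy member, C3-H5 is less advanced than C9-C5, and at the transition state of the hydroxy member, C5-H5 is less advanced than C9-C5. The hydrogen that C5 gives up is received by C3, and here the share of its change in bond order that C3-H5 has made at the transition state of the hydroxy member, 32%, is larger than that at the transition state of the hydrogen member, 26%. The charge on the substituted carbon comes next: the charge on C5 at the transition state of the hydrogen member, -0.26 e, is more negative than that at the transition state of the hydroxy member, 0.07 e. For the remaining quantities, the two members are about the same in the share of its change in bond order that C5-H5 has made, the charge on H5, the charge on C9 and the charge on C3, all at the transition state. On position, the transition state is central in both members. The product side closes the comparison: the reaction energy in electronic energy at B3LYP-D3/TZVP in the gas phase (between the molecules of the two sides, each as the data set optimised it on its own) for the hydrogen member, -22.1 kcal/mol, is lower than that for the hydroxy member, -20.6 kcal/mol.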